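What changes in this boron compound when it reacts, and what barrier does the step have?

Start with the groups on the reacting atoms, as drawn: `F[B-:8](F)([CH2:9][CH:4]=[CH2:1])[N+:6](Cc1ccco1)=[CH2:3]>>F[B:8](F)[N:6](Cc1ccco1)[CH2:3][CH2:1][CH:4]=[CH2:9]`. In the reactant `[CH2:1]=[CH:4][CH2:9][B-:8](F)(F)[N+:6](=[CH2:3])Cc1ccco1`, B8 carries a formal negative charge and holds two fluorines, N6 and the methylene carbon C9 of an allyl group. C9 is joined to C4, and C4 is double-bonded to the terminal methylene carbon C1. N6 carries a formal positive charge, a furylmethyl group and a double bond to the methylene carbon C3.

The step drawn here, read from left to right, is a transfer of the allyl group from boron to the imine carbon within the adduct of an allylborane with an imine, over a ring of six, giving an aminoborane.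

The new bond is C1-C3, between the two methylene ends, and C9-B8 breaks. C4-C9 rises to a double bond, C1-C4 drops to a single bond, and N6-C3 drops to a single bond. In the product `[CH2:9]=[CH:4][CH2:1][CH2:3][N:6](Cc1ccco1)[B:8](F)F`, the chain from N6 runs through the methylene carbons C3 and C1 to C4 and the terminal methylene carbon C9. This molecule carries no formal charges, and B8 has three neighbours: the two fluorines and N6.

Each barrier stands above the reactant at its lowest located minimum; the level is B3LYP-D3(BJ)/def2-SVP throughout, and the kind of energy is electronic; no structure was relaxed in a solvent model: each such model acts on the gas-phase geometries as they are. For this step a barrier of 5.0 kcal/mol in the gas phase stands beside one of 7.1 kcal/mol in a conductor-like polarizable continuum model of acetonitrile: a change of +2.1 kcal/mol. Taking the 81 counted steps of the class together, eight of ten shifts lie from +0.9 kcal/mol to +3.2 kcal/mol, around a median of +2.1 kcal/mol; this step is one of the counted; it lies within that span. Where a further step of this class comes in, to get the barrier in the conductor-like model of acetonitrile, add 2.1 kcal/mol to the one in the gas phase, the margin being 1.2 kcal/mol (so far does the span reach from its median); the margin takes up the spread of the shift: how near a continuum model comes to a real solvent is another matter; with 1.2 kcal/mol of margin on 2.1 kcal/mol, eight cases of ten share the sign of the shift, while its size runs from +0.9 kcal/mol to +3.2 kcal/mol. Put to this step, the rule gives 5.0 kcal/mol plus 2.1 kcal/mol, or 7.1 kcal/mol: to the tenth the barrier computed in the conductor-like model of acetonitrile; the barrier in the gas phase, left as it is, lies 2.1 kcal/mol from the value computed in the conductor-like model of acetonitrile.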